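One group is swapped between these two structures: the methylene on the ring carbon carries a trifluoromethoxy group in `FC(F)(F)OCC1(Cl)N=N1` and an acetoxymethyl group in `CC(=O)OCCC1(Cl)N=N1`. Everything else is shared: a three-membered ring of one carbon and two nitrogens, the nitrogens joined by a double bond, and a chlorine on the ring carbon.

The step, drawn for the trifluoromethoxy member, is `FC(F)(F)OC[C@@:5]1([Cl:1])[N:2]=[N:8]1>>FC(F)(F)OC[C:5][Cl:1].[N:2]#[N:8]`. C5 is the ring carbon, and N2 and N8 are the ring nitrogens. C5-N2 and C5-N8 break in the same step, the two nitrogens leave as a molecule of nitrogen gas, and C5 keeps its chlorine and its chain as a carbene. The swap sits on the methylene next to C5, one carbon out from the ring. No bond of the swapped group forms or breaks.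

Reading this as a synthetic chemist, I have three open questions. How high is the barrier with each group? What do the two breaking bonds look like at the transition state with each group? And where does the step end, once the carbene and the nitrogen are apart?

For the energies, unless something else is named, an energy here is an electronic energy at ωB97M-V/def2-TZVP on geometries from B3LYP-D3(BJ)/def2-SVP in the gas phase, and a barrier is counted from the reactant at its lowest located minimum. In the calculation, from the trifluoromethoxy member to the acetoxymethyl member the barrier in electronic energy above the reactant at its lowest located minimum at ωB97M-V/def2-TZVP//B3LYP-D3(BJ)/def2-SVP in the gas phase goes up by 4.4 kcal/mol, from 31.4 kcal/mol to 35.8 kcal/mol.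

Both breaking bonds start from C5, the atom that carries the chain. How far from C5 is each nitrogen at the saddle point? The computed geometry has it that C5-N8 at the transition state of the trifluoromethoxy member, 1.76 Å, is shorter than C5-N2, 2.06 Å. Then the acetoxymethyl member, same question: C5-N8 at the transition state of the acetoxymethyl member, 1.76 Å, is shorter than C5-N2, 2.07 Å.

How far has each of those bonds come in its bond order? For these bond orders, the bond orders are of Wiberg's kind, in the IAO basis, at B3LYP-D3(BJ)/def2-SVP. Put side by side, the two members are about the same in the C5-N2 distance, the C5-N8 distance, the share of its change in bond order that C5-N2 has made and the share of its change in bond order that C5-N8 has made, all at the transition state. As to the place on the path, the transition state is central in both members.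

With the carbene and the nitrogen apart, the reaction energy in electronic energy between the separate, relaxed molecules of the two sides at ωB97M-V/def2-TZVP//B3LYP-D3(BJ)/def2-SVP in the gas phase for the acetoxymethyl member, 9.8 kcal/mol, is higher than that for the trifluoromethoxy member, 5.5 kcal/mol.

A second look at the barriers uses the geometry's own method: the barrier in electronic energy above the reactant at its lowest located minimum at B3LYP-D3(BJ)/def2-SVP in the gas phase for the acetoxymethyl member, 35.1 kcal/mol, is higher than that for the trifluoromethoxy member, 31.8 kcal/mol.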